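`[N-:2]=[N+:5]=[O:4].COC(=O)[CH:7]=[C:3](C)C>>COC(=O)[C@H:7]1[O:4][N:5]=[N:2][C:3]1(C)C`

`[N-:2]=[N+:5]=[O:4].CC(=O)O[CH:7]=[C:3](C)C>>CC(=O)O[C@H:7]1[O:4][N:5]=[N:2][C:3]1(C)C`

The pair shown is made of two reactions of a single class: each time, from left to right as drawn, a 1,3-dipolar cycloaddition of nitrous oxide to an alkene.

In both the methoxycarbonyl member and the acetoxy member, the left-hand side holds the same nitrous oxide, the chain N2, N5, O4, and an alkene whose double bond joins C7, bearing one hydrogen, to C3, bearing two methyl groups. The right-hand side of each member is a single molecule: a five-membered ring that runs C7, O4, N5, N2, C3 and back to C7. The ring has two bonds that the left-hand side lacks: O4-C7 forms, and N2-C3 forms. C7-C3 drops to a single bond. O4-N5 drops to a single bond. The formal charges on N2 and N5 are gone on the right-hand side. The one group that is changed stands on C7, an atom whose bonds change. In the methoxycarbonyl member it is joined to C7 through its carbonyl carbon. In the acetoxy member it is joined to C7 through a singly bonded oxygen, and the carbonyl carbon stands next to that oxygen. On the right-hand side the group stays on C7, which is now a ring atom bonded to O4 and C3.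

Which member has the lower, that is the more negative, reaction energy is said only for differences above 1.0 kcal/mol; only the level changes; the reaction energies stay electronic and in the gas phase; the four numbers rest on the structures optimised at B3LYP-D3(BJ)/def2-SVP; for both members the reaction energy is taken between the separate, relaxed molecules of the two sides, right-hand side less left-hand side.

The reaction energies at B3LYP-D3(BJ)/def2-SVP are -2.4 kcal/mol (the methoxycarbonyl member) and -11.1 kcal/mol (the acetoxy member); the acetoxy member's reaction energy is the lower of the two, by 8.7 kcal/mol.

For the reaction energy at ωB97M-V/def2-TZVP the calculation returns -8.8 kcal/mol for the methoxycarbonyl member and -17.6 kcal/mol for the acetoxy member: the acetoxy member is lower in reaction energy by 8.8 kcal/mol.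

The difference, the acetoxy member's reaction energy less the methoxycarbonyl member's, is itself a reaction energy: that of a formal exchange, the acetoxy member's reaction run forwards and the methoxycarbonyl member's run backwards.

On going from B3LYP-D3(BJ)/def2-SVP to ωB97M-V/def2-TZVP the reaction energy of the methoxycarbonyl member shifts by -6.4 kcal/mol, the one of the acetoxy member by -6.5 kcal/mol; the difference was -8.7 kcal/mol and becomes -8.8 kcal/mol: a change of 0.1 kcal/mol.

For this class the count runs over 245 pairs, which draw on 216 reactions: the median shift of a reaction energy is 4.7 kcal/mol in size, the median change of a difference 0.6 kcal/mol; eight in ten differences change by 1.0 kcal/mol or less; a lower member is named at B3LYP-D3(BJ)/def2-SVP in 179 pairs; at ωB97M-V/def2-TZVP that member stays lower in 163, gives way in none, and the call is too close in 16; this pair is one of the pairs counted for the class.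

For a pair of the class that was not counted, estimate the difference at ωB97M-V/def2-TZVP by the one at B3LYP-D3(BJ)/def2-SVP; eight times out of ten the two lie within 1.0 kcal/mol; the ranking is kept in 163 of 179 ranked pairs; one reaction energy alone shifts by 4.7 kcal/mol in the median, at least double the 0.6 kcal/mol of a difference; what is measured is the change of level, not the error of either level.

The rule, applied to this pair, misses by 0.1 kcal/mol, within the 1.0 kcal/mol allowed; the ranking is the same both times: the acetoxy member lies lower at B3LYP-D3(BJ)/def2-SVP and at ωB97M-V/def2-TZVP.

How often such an estimate holds was counted on some computed cases of the class; for further cases it may hold less often.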